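`Cl[C:2]([CH:9]=[CH2:5])=[CH2:8].CO/[CH:7]=[CH:4]/C=O>>CO[C@@H:7]1[CH2:5][CH:9]=[C:2](Cl)[CH2:8][C@H:4]1C=O`

`Cl[C:2]([CH:9]=[CH2:5])=[CH2:8].CC/[CH:7]=[CH:4]/C=O>>CC[C@@H:7]1[CH2:5][CH:9]=[C:2](Cl)[CH2:8][C@H:4]1C=O`

The pair shown is made of two reactions of a single class: from left to right as drawn, a Diels-Alder reaction each time.

Same in both reactions: the left-hand side has the chlorinated diene, with its double bonds C2-C8 and C5-C9, chlorine on C2, and C9 bonded to C2. Its partner on that side is an alkene with the double bond C7-C4 and a formyl group on C4. The right-hand side is one molecule in each case, a six-membered carbon ring running C7, C5, C9, C2, C8, C4 and back to C7.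

New on the right, absent on the left: the single bonds C5-C7 and C8-C4. Gone are three double bonds. C7-C4 drops to a single bond. So do C2-C8 and C5-C9. C9-C2 rises to a double bond, the one double bond in the ring.

The group that changes is the one on C7: the methoxy member has a methoxy group there, bonded through oxygen, and the ethyl member has an ethyl group, bonded through its methylene carbon. On the left this group is on one end of the C7-C4 double bond, next to C4, the formyl-bearing carbon. On the right it is on ring atom C7, so it stands directly on an atom of the new bond C5-C7.

Reaction energies are ranked with their signs, the more negative being the lower, and not ranked at 1.0 kcal/mol or less apart; the four reaction energies are electronic energies, computed for the gas phase; one definition serves both members: right-hand side less left-hand side, taken between the separate, relaxed molecules of the two sides; structures are not part of the comparison: reactants and products are those optimised at B3LYP-D3(BJ)/def2-SVP for both levels.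

The methoxy member's reaction energy at M06-2X/def2-TZVP amounts to -36.5 kcal/mol, the ethyl member's to -41.4 kcal/mol, so that the ethyl member lies 4.9 kcal/mol lower.

At ωB97M-V/def2-TZVP the reaction energy of the methoxy member is -38.9 kcal/mol and that of the ethyl member -43.6 kcal/mol: a difference of 4.7 kcal/mol, and the ethyl member lies lower.

Subtracting the methoxy member's reaction energy from the ethyl member's gives the energy of a formal exchange: the ethyl member's reaction forwards, the methoxy member's backwards.

The step from M06-2X/def2-TZVP to ωB97M-V/def2-TZVP changes the reaction energy of the methoxy member by -2.4 kcal/mol and that of the ethyl member by -2.2 kcal/mol; the difference between the two changes by 0.2 kcal/mol, from -4.9 kcal/mol to -4.7 kcal/mol.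

From 3,823 reactions of this class 3,579 pairs were formed and counted: 0.2 kcal/mol is the median size of a difference's change, 2.6 kcal/mol that of a reaction energy's shift; in eight pairs out of ten the change is 0.4 kcal/mol or less; ranking is possible at M06-2X/def2-TZVP for 2,149 pairs: at ωB97M-V/def2-TZVP the ranking comes out the same in 2,058, opposite in none, too close to call in 91; that count includes this pair.

If a further pair from the class is to be judged, take the difference at ωB97M-V/def2-TZVP to be its value at M06-2X/def2-TZVP: within 0.4 kcal/mol of that value eight times out of ten; the ranking is kept in 2,058 of 2,149 ranked pairs; one reaction energy alone shifts by 2.6 kcal/mol in the median, at least double the 0.2 kcal/mol of a difference; the counts compare one setting with the other and give no verdict on either level.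

This pair: a change of 0.2 kcal/mol in the difference, within the 0.4 kcal/mol that covers eight pairs in ten; the ranking is the same both times: the ethyl member lies lower at M06-2X/def2-TZVP and at ωB97M-V/def2-TZVP.

How often such an estimate holds was counted on some computed cases of the class; for further cases it may hold less often.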